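The forecaster had structures to look at and no number of the calculation. I start where it started, with the drawing. The step as drawn is `O[C@@H:5]([NH2:2])[CH2:4][OH:3]>>O[CH:5]([OH:3])[CH2:4][NH2:2]`. On the left, C5 carries the amino group N2, a spectator hydroxyl and C4, and C4 carries the hydroxyl O3. On the right, C5 carries two hydroxyls and C4 carries the amino group. So C4-O3 and C5-N2 break. C4-N2 and C5-O3 form. The two heteroatoms trade carbons, and the spectator hydroxyl stays on C5. I commit to that reading and go on. What could be seen stops there: no energy, no length and no charge was in view.

The forecaster pictured both heteroatoms bridging the carbon-carbon bond in a single transition state. It reasoned that no group here could leave as an anion. It argued that no acid or base was at hand to relay protons. It judged a double migration of this kind to be costly. It thought the old bonds would be partly broken while the new ones were only partly made. The forecaster reasoned that lone pairs on nitrogen and oxygen would trim the cost somewhat. It thought the hydroxyl on C5 would help a bit too. It expected that help to be partial.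

The forecaster judged reactant and product to be close in energy. It reasoned that a near-even exchange and a symmetric motion should give a central transition state. It expected a bridging carbon-nitrogen partial bond to be a little longer than a bridging carbon-oxygen one. It reasoned that oxygen was smaller and should have the shorter bonds to carbon. It guessed one length for each and one figure for the barrier.

Now the calculation. I take one thing at a time, and I begin with the two bonds that must go. The reactant end has C4-O3 at 1.40 Å at the reactant end of the path and C5-N2 at 1.43 Å. That is my baseline.

Next I stand at the transition state and look at C4. The optimised structure has C4-N2 at 1.80 Å at the transition state. The forecast of 2.10 Å for C4-N2 is 0.30 Å longer than the calculated value. I stay on the same carbon and turn to the oxygen it is losing. That bond stands at C4-O3 at 2.03 Å. The forecast of 2.05 Å for C4-O3 is 0.02 Å longer than the calculated value and counts as a hit.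

Two bonds remain, both on C5. Here the geometry has C5-O3 at 2.15 Å and C5-N2 at 1.86 Å. The guess that a bridging carbon-nitrogen bond would be longer than a carbon-oxygen one does not hold: on both carbons it is shorter. C4-O3 at the transition state, 2.03 Å, is shorter than C5-O3, 2.15 Å. The motion across the barrier comes with a single imaginary frequency of 919i cm-1. Of the stretching of the four forming and breaking bonds in the imaginary mode, C4-N2 makes up 29%. Of the stretching of the four forming and breaking bonds in the imaginary mode, C4-O3 makes up 29%. Of the stretching of the four forming and breaking bonds in the imaginary mode, C5-N2 makes up 23%. Of the stretching of the four forming and breaking bonds in the imaginary mode, C5-O3 makes up 18%.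

Distances are settled, so bond orders come next. The charges are IAO charges and the bond orders are of Wiberg's kind, in the IAO basis, at B3LYP-D3(BJ)/def2-SVP. Around C4 the structure has a C4-N2 bond order of 0.57 at the transition state and a C4-O3 bond order of 0.32. Around C5 it has a C5-O3 bond order of 0.23 and a C5-N2 bond order of 0.49.

How far has each bond come? C4-O3 has covered 70% of the way to its product bond order, and C4-N2 has covered 54% of the way to its product bond order. C5-N2 has covered 55% of the way to its product bond order, and C5-O3 has covered 20% of the way to its product bond order. At the transition state, C5-O3 is less advanced than C4-O3. On average the four forming and breaking bonds stand at 50% of their change in bond order at the transition state. The four changes come with a synchronicity of 0.80 at the transition state. As for the look of the whole structure, the blind forecast that the transition state would be central holds: this is a central transition state.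

I check the two heteroatoms next, each charge beside its partner on the same atom. O3 carries -0.54 e on O3 at the reactant end of the path and -0.80 e on O3 at the transition state. N2 carries -0.54 e on N2 at the reactant end of the path and -0.59 e on N2 at the transition state.

One question is left, and it is the height of the pass. Energies are given in electronic energy at ωB97M-V/def2-TZVP//B3LYP-D3(BJ)/def2-SVP in the gas phase, unless something else is named, and a barrier is counted from the minimum at the reactant end of the path. The step as a whole comes with a reaction energy in electronic energy between the minima at the two ends of the path at ωB97M-V/def2-TZVP//B3LYP-D3(BJ)/def2-SVP in the gas phase that comes to -2.1 kcal/mol. For the climb itself the calculation has a 96.8 kcal/mol barrier in electronic energy above the minimum at the reactant end of the path at ωB97M-V/def2-TZVP//B3LYP-D3(BJ)/def2-SVP in the gas phase. The blind forecast of 58.0 kcal/mol for the barrier in electronic energy above the minimum at the reactant end of the path at ωB97M-V/def2-TZVP//B3LYP-D3(BJ)/def2-SVP in the gas phase lies 38.8 kcal/mol under the calculated value.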